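What does the transition state of `n12c(cnc1)c[n:7]nc2SCC(=O)c1ccccc1.N(C([CH2:8][Cl:4])=O)C>>c1(ccccc1)C(=O)CSc1n[n+:7]([CH2:8]C(NC)=O)cc2n1cnc2.[Cl-:4]` look like, and what does it cost?

Let us begin with what the drawing itself offers. C8 is a methylene carbon carrying Cl4 on one side and the carbonyl carbon of a methyl amide group on the other. The substrate has a fused pair of rings, one six-membered and one five-membered. N7 is a ring nitrogen bonded to a second ring nitrogen and to a ring carbon bearing hydrogen. That second nitrogen is bonded to the ring carbon that carries the side chain, a sulfur linked through a methylene group to a phenyl ketone. Two bonds change: N7-C8 forms and C8-Cl4 breaks. In the product N7 carries a positive charge, and Cl4 is a chloride ion.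

As drawn, the step is an SN2 attack on an alkyl halide by a pyridine-type ring nitrogen.

From these structures the forecaster reasoned that N7 would attack C8 from behind while chloride left. It reasoned that a step turning two neutral partners into an ion pair should be costly. It thought the amide carbonyl next to C8 should help the attack. It argued that N7 should be a poor nucleophile in an electron-poor fused ring. The forecaster pictured a transition state with C8-Cl4 clearly stretched and N7-C8 clearly longer than in the product.

Now look at the geometry. For scale, the computation gives C8-Cl4 at 1.79 Å at the path's start and an N7-C8 distance of 1.48 Å at the product end. Next comes 1.96 Å for N7-C8 and 2.34 Å for C8-Cl4 at the saddle point. The guess of 2.00 Å for N7-C8 was 0.04 Å too long. On the breaking bond, the guess of 2.35 Å for C8-Cl4 lay 0.01 Å too long.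

Lengths are one measure, and bond orders are another. Wiberg bond orders and charges stem from GFN2-xTB. The computed structure has a bond order of 0.37 for N7-C8 at the saddle point and a bond order of 0.49 for C8-Cl4.

Which partner gives electrons? The substrate has given up charge at the transition state, and the chloroacetamide has taken up charge at the transition state.

That leaves the cost. OrbMol v2 (a neural network potential) supplied the energies and geometries. The zero is the complex of the two partners, in gas-phase electronic energy, unless said otherwise. This step carries a 29.0 kcal/mol barrier. The blind guess of 27.0 kcal/mol for the barrier was 2.0 kcal/mol too low. The path was traced from one starting conformer. The potential was trained to match ωB97M-V with def2-TZVPD.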